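How high is the barrier from `O=C=CCl` and `O=Cc1ccc(F)cc1` to each of the two four-membered lactones, the cis lactone and the trans lactone, and in what do the two transition states differ?

In `O=[C:7]=[CH:8]Cl`, C8 carries a chlorine and a hydrogen and is doubly bonded to C7, which carries an oxygen through a second double bond. In `Fc1ccc([CH:5]=[O:3])cc1`, C5 carries a hydrogen and an aryl ring and is doubly bonded to O3. The fluorine stands on that ring para to C5. The chlorine and the aryl ring therefore sit directly on the two carbons that must join.

Both paths make the same changes: C8-C5 forms, C7-O3 forms, C8-C7 drops to a single bond and C5-O3 drops to a single bond. The new ring holds C7, C8, C5 and O3. The paths go by the names of their products. The cis lactone path is `O=[C:7]=[CH:8]Cl.Fc1ccc([CH:5]=[O:3])cc1>>O=[C:7]1[C@@H:8](Cl)[C@@H:5](c2ccc(F)cc2)[O:3]1`, and the trans lactone path is `O=[C:7]=[CH:8]Cl.Fc1ccc([CH:5]=[O:3])cc1>>O=[C:7]1[C@@H:8](Cl)[C@H:5](c2ccc(F)cc2)[O:3]1`. In the first product, chlorine and the aryl ring stand on the same side of the ring; in the second, they stand on opposite sides.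

From the structures alone, the trans arrangement should look the more comfortable one in the product. The forecaster reasoned that the saddle point would answer to electronic effects instead. It pictured C8 turning in toward C5 as the ring closes, and it thought that the sense of this turn would set the stereochemical outcome. The forecaster argued that chlorine would turn inward for its lone pairs to interact with the emerging ring orbitals, a mistaken premise, since a lone-pair donor such as chlorine normally prefers to turn outward. That inward turn would place chlorine and the aryl ring on the same face. The forecaster judged that chlorine would be small enough to keep the cost of the cis approach slight. The forecaster expected that the cis lactone path would have the lower barrier, and it guessed a size for the gap.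

Energies are given in electronic energy at ωB97M-V/def2-TZVP//B3LYP-D3(BJ)/def2-SVP in the gas phase, unless something else is named, and a barrier is counted from the separated molecules. The blind forecast that the cis lactone path would have the lower barrier does not hold: the barrier in electronic energy above the separated molecules at ωB97M-V/def2-TZVP//B3LYP-D3(BJ)/def2-SVP in the gas phase on the trans lactone path, 15.3 kcal/mol, is lower than that on the cis lactone path, 18.5 kcal/mol. The size of the gap: the blind forecast of 1.5 kcal/mol for the gap by which the cis lactone path would lie below the other, both barriers taken in electronic energy above the separated molecules at ωB97M-V/def2-TZVP//B3LYP-D3(BJ)/def2-SVP in the gas phase, came out 4.7 kcal/mol too large.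

Between the two paths, the barrier in electronic energy above the separated molecules at ωB97M-V/def2-TZVP//B3LYP-D3(BJ)/def2-SVP in the gas phase of the cis lactone path lies 3.2 kcal/mol above that of the trans lactone path. The trans lactone path is favoured over the cis lactone path, of the paths computed. For comparison, the barrier in electronic energy above the separated molecules at B3LYP-D3(BJ)/def2-SVP in the gas phase on the trans lactone path, 8.9 kcal/mol, is lower than that on the cis lactone path, 12.3 kcal/mol. Turning to the products, the reaction energy in electronic energy between the separate, relaxed molecules of the two sides at ωB97M-V/def2-TZVP//B3LYP-D3(BJ)/def2-SVP in the gas phase on the trans lactone path, -34.1 kcal/mol, and that on the cis lactone path, -33.6 kcal/mol, are about the same.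

What remains is the structure of each transition state. By bond order is meant the Wiberg bond order in the IAO basis, by charge the IAO charge, at B3LYP-D3(BJ)/def2-SVP. The cis lactone path passes through a saddle point with C8-C5 at 2.50 Å and C7-O3 at 1.68 Å at the transition state of the cis lactone path. At the transition state of the cis lactone path, C7-O3 is further along than C8-C5. The trans lactone path has C8-C5 at 2.57 Å and C7-O3 at 1.62 Å at the transition state of the trans lactone path. At the transition state of the trans lactone path, C7-O3 is further along than C8-C5. As for the position along the path, the transition state is early in both paths.

The charges on the reacting atoms can now be set side by side. On the aldehyde oxygen, the charge on O3 at the transition state of the trans lactone path, -0.31 e, is more positive than that at the transition state of the cis lactone path, -0.38 e. For the carbon bearing chlorine, the charge on C8 at the transition state of the cis lactone path, -0.32 e, is more positive than that at the transition state of the trans lactone path, -0.35 e. For the carbon bearing the aryl ring, the charge on C5 at the transition state of the trans lactone path, 0.18 e, is more negative than that at the transition state of the cis lactone path, 0.21 e. At the centre of the cumulated system, the charge on C7 at the transition state of the trans lactone path, 0.43 e, and that at the transition state of the cis lactone path, 0.44 e, are about the same.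

The distances come next. On the carbon-carbon contact, C8-C5 at the transition state of the cis lactone path, 2.50 Å, is shorter than that bond at the transition state of the trans lactone path, 2.57 Å. On the carbon-oxygen contact, C7-O3 at the transition state of the trans lactone path, 1.62 Å, is shorter than that bond at the transition state of the cis lactone path, 1.68 Å.

Does the C7-O3 distance go along with the barrier here?

In this pair the lower barrier in electronic energy above the separated molecules at ωB97M-V/def2-TZVP//B3LYP-D3(BJ)/def2-SVP in the gas phase goes with the shorter C7-O3 distance at the transition state.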